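Here is the step for today: `C/[N:8]=[CH:6]/[CH:1]=[C:5](/C1CCC1)[CH3:3]>>C[NH:8]/[CH:6]=[CH:1]\[C:5](C1CCC1)=[CH2:3]`. One bond has to break, H3-C3, and one has to form, H3-N8. In the drawing, C3-C5 rises to a double bond, C1-C6 rises to a double bond, C5-C1 drops to a single bond and C6-N8 drops to a single bond. C5 also carries a cyclobutane ring, four carbons, and N8 carries a methyl group of its own. As drawn, from left to right, this step is a [1,5] sigmatropic shift of hydrogen from a methyl group, cis to the imine carbon and facing the lone pair of nitrogen, to the nitrogen of a 1-azadiene, giving a dienamine.

What is open, then? How high is the saddle point that carries H3 across? From which zero do you count that height? And how far does the number move when you change the method or the medium?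

Let us fix the terms before any energy appears. Unless something else is named, barriers are counted from the reactant at its lowest located minimum and given in electronic energy, in the gas phase, at ωB97M-V/def2-TZVP//B3LYP-D3(BJ)/def2-SVP. How high, then? In the calculation, this saddle point has a barrier of 29.3 kcal/mol at ωB97M-V/def2-TZVP//B3LYP-D3(BJ)/def2-SVP in the gas phase, in electronic energy, above the reactant at its lowest located minimum.

Now move the zero. The path has a minimum of its own on the reactant side, a starting point in its own right. Counted from there, the saddle point has a barrier of 29.2 kcal/mol at ωB97M-V/def2-TZVP//B3LYP-D3(BJ)/def2-SVP in the gas phase, in electronic energy, above the minimum at the reactant end of the path.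

Next, hold every geometry still and change just the method. With the saddle point and the minima on both sides kept as optimised at B3LYP-D3(BJ)/def2-SVP, the barrier in electronic energy above the reactant at its lowest located minimum in the gas phase comes to 25.8 kcal/mol at B3LYP-D3(BJ)/def2-SVP, 24.0 kcal/mol at PBE0-D3(BJ)/def2-SVP, 25.1 kcal/mol at PBE0-D3(BJ)/def2-TZVP, 27.3 kcal/mol at ωB97X-D/def2-SVP and 29.3 kcal/mol at ωB97M-V/def2-TZVP. Now set these against the level that made the geometries, one method at a time. With B3LYP-D3(BJ)/def2-SVP as the reference, PBE0-D3(BJ)/def2-SVP//B3LYP-D3(BJ)/def2-SVP gives a barrier, counted from the reactant at its lowest located minimum, that is 1.8 kcal/mol lower, in electronic energy in the gas phase. What does the next comparison give? With B3LYP-D3(BJ)/def2-SVP as the reference, ωB97X-D/def2-SVP//B3LYP-D3(BJ)/def2-SVP gives a barrier, counted from the reactant at its lowest located minimum, that is 1.5 kcal/mol higher, in electronic energy in the gas phase. And the remaining one? With B3LYP-D3(BJ)/def2-SVP as the reference, PBE0-D3(BJ)/def2-TZVP//B3LYP-D3(BJ)/def2-SVP moves the barrier, counted from the reactant at its lowest located minimum, by no more than 0.7 kcal/mol, in electronic energy in the gas phase: the two values count as about the same.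

Last, put a continuum around the molecule. How far does the barrier travel? At B3LYP-D3(BJ)/def2-SVP, in electronic energy, a conductor-like polarizable continuum model of acetonitrile in place of the gas phase moves the barrier, counted from the reactant at its lowest located minimum, by 0.3 kcal/mol: the two values count as about the same. Keep that solvent and swap the model. At B3LYP-D3(BJ)/def2-SVP, in electronic energy, the SMD (solvation model based on density) continuum model of acetonitrile in place of the gas phase moves the barrier, counted from the reactant at its lowest located minimum, by 0.1 kcal/mol: the two values count as about the same. Now change the solvent and take the two models in turn. At B3LYP-D3(BJ)/def2-SVP, in electronic energy, a conductor-like polarizable continuum model of toluene in place of the gas phase moves the barrier, counted from the reactant at its lowest located minimum, by 0.1 kcal/mol: the two values count as about the same. At B3LYP-D3(BJ)/def2-SVP, in electronic energy, the SMD (solvation model based on density) continuum model of toluene in place of the gas phase moves the barrier, counted from the reactant at its lowest located minimum, by 0.1 kcal/mol: the two values count as about the same.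

And where does the step lead you? The step carries a reaction energy of 3.0 kcal/mol at B3LYP-D3(BJ)/def2-SVP in the gas phase, in electronic energy, between the minima at the two ends of the path. The path ends with a reaction energy of 3.2 kcal/mol at ωB97M-V/def2-TZVP//B3LYP-D3(BJ)/def2-SVP in the gas phase, in electronic energy, between the minima at the two ends of the path.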